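Problem. The imine `C=NCC` splits into two molecules, `[CH-]=[N+]=C` and `C`, in a single step written with labels as `[CH2:4]=[N:7][CH2:9][CH3:2]>>[N+:7](=[CH-:4])=[CH2:9].[CH4:2]`. How high is the barrier, and what are the lengths of C2-H4, C4-H4 and C2-C9 at the transition state? The convention of the answer is this: unless something else is named, an energy here is an electronic energy at B3LYP-D3/TZVP in the gas phase, and a barrier is counted from the reactant as the data set optimised it on its own. The energies are the RGD1 data set's own, at B3LYP-D3/TZVP; the set assigned the saddle point to this reaction with a trained classifier and reports no path followed from it at a DFT level; bond orders and charges are ours, at B3LYP-D3(BJ)/def2-SVP on the data set's geometries.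

Solution. The drawn structures are read before any number is asked for. In the reactant, H4 sits on the imine carbon C4, which is doubly bonded to N7. N7 carries the methylene carbon C9, and C9 carries the methyl carbon C2. In the products, C2 holds the former H4 as a fourth hydrogen, and the remaining fragment keeps C4, N7 and C9 in a chain with two double bonds at nitrogen, a formal positive charge on N7 and a formal negative charge on C4. Three bonds change as drawn. C2-H4 forms. C4-H4 breaks. C2-C9 breaks. The single bond C9-N7 rises to a double bond. The atoms H4, C4, N7, C9 and C2 close a ring of five atoms at the transition state, so the hydrogen is handed from one terminus of the chain to the other while the methyl group departs.

The question of the barrier comes next. The forecaster reasoned that the hydrogen is taken from a carbon whose bond to hydrogen is strong. It reasoned that nothing next to that carbon would stabilise the loss. The forecaster judged the charge-separated cumulated fragment to be a poor product of high energy. With no substituents on the reacting atoms to help, the barrier was expected to approach the cost of rupturing both breaking bonds. For this step the calculation gives a barrier of 83.8 kcal/mol in electronic energy at B3LYP-D3/TZVP in the gas phase (above the reactant as the data set optimised it on its own). On the height of the barrier: the blind forecast of 95.0 kcal/mol for the barrier in electronic energy at B3LYP-D3/TZVP in the gas phase (above the reactant as the data set optimised it on its own) came out 11.2 kcal/mol too high. The two sides of the reaction are set against each other by a reaction energy of 42.2 kcal/mol in electronic energy at B3LYP-D3/TZVP in the gas phase (between the molecules of the two sides, each as the data set optimised it on its own). For the back reaction, methane adding to the cumulated fragment, the calculation gives a 41.6 kcal/mol reverse barrier in electronic energy at B3LYP-D3/TZVP in the gas phase (above the separate products, each as the data set optimised it on its own).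

The position of H4 between its two carbons is the second question. The forecaster argued that a product lying so high should make the transition state late. It expected H4 to stand closer to C2 than to C4. The new bond should then be stretched only somewhat beyond a normal bond of methane, and the breaking bond should be substantially elongated. The saddle point of the calculation shows 1.43 Å for C2-H4 and 1.37 Å for C4-H4 and 2.42 Å for C2-C9 at the transition state. On the forming bond: the forecast of 1.40 Å for C2-H4 came out 0.03 Å too short, which counts as a hit. On the breaking bond: the forecast of 1.50 Å for C4-H4 came out 0.13 Å too long, which counts as a hit. The two distances to hydrogen compare as follows: C4-H4 at the transition state, 1.37 Å, is shorter than C2-H4, 1.43 Å. The forecaster's guess that H4 would stand closer to C2 than to C4 did not hold.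

How far each bond has come is asked of the bond orders, where bond orders are Wiberg bond orders in the IAO basis and charges are IAO charges, at B3LYP-D3(BJ)/def2-SVP on the data set's geometries. For the two bonds to hydrogen, C2-H4 has made 48% of its change in bond order at the transition state, and C4-H4 has made 47% of its change in bond order. On which of them is further along: at the transition state, C2-H4 and C4-H4 are about equally far along. For the carbon-carbon bond, C2-C9 has made 62% of its change in bond order at the transition state. The bond to nitrogen shows a C9-N7 bond order of 1.39. Over the bonds as a set, the three forming and breaking bonds have made 52% of their change in bond order on average, and the transition state is central.

The answer: a barrier of 83.8 kcal/mol in electronic energy at B3LYP-D3/TZVP in the gas phase (above the reactant as the data set optimised it on its own); C2-H4 at 1.43 Å and C4-H4 at 1.37 Å and C2-C9 at 2.42 Å at the transition state.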